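I start with what is drawn. The diene `[CH2:2]=[CH:4]/[CH:1]=[CH:9]/OC` carries a methoxy group on C9. The alkene `[CH2:7]=[CH:8]C(=O)OC` carries a methyl ester group on C8, and C7 is a plain methylene end. C2-C7 forms and C9-C8 forms, so a ring of six atoms closes. C9 and C8 become neighbours in that ring. C2-C4, C1-C9 and C7-C8 each drop to a single bond. C4-C1 rises to a double bond. The transition state is endo.

What would one expect from this alone? The forecaster reasoned that the methoxy group pushes electron density into the diene. It reasoned that the ester group drains the alkene. The forecaster thought that the two polarizations work together, so the barrier should lie below that of an unsubstituted pair. The forecaster argued that two pi bonds are traded for two sigma bonds, so the reaction should release a great deal of energy.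

Now I need a convention: energies are given in electronic energy at ωB97M-V/def2-TZVP//B3LYP-D3(BJ)/def2-SVP in the gas phase, unless something else is named, and a barrier is counted from the separated molecules. The calculation gives a barrier of 16.1 kcal/mol in electronic energy above the separated molecules at ωB97M-V/def2-TZVP//B3LYP-D3(BJ)/def2-SVP in the gas phase. On the height, the blind forecast of 15.0 kcal/mol for the barrier in electronic energy above the separated molecules at ωB97M-V/def2-TZVP//B3LYP-D3(BJ)/def2-SVP in the gas phase came out 1.1 kcal/mol too low, which counts as a hit. On the energy of the reaction, the blind forecast of -40.0 kcal/mol for the reaction energy in electronic energy between the separate, relaxed molecules of the two sides at ωB97M-V/def2-TZVP//B3LYP-D3(BJ)/def2-SVP in the gas phase came out 2.1 kcal/mol too high.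

I move through the kinds of energy, one at a time. With vibrations at rest included, the calculation gives a barrier of 18.0 kcal/mol in electronic energy with zero-point energy above the separated molecules at ωB97M-V/def2-TZVP//B3LYP-D3(BJ)/def2-SVP in the gas phase. The enthalpy of activation is the enthalpy of the transition state minus that of the starting point, thermal energy included. For it the calculation gives a barrier of 17.1 kcal/mol in enthalpy above the separated molecules at ωB97M-V/def2-TZVP//B3LYP-D3(BJ)/def2-SVP in the gas phase. Then the free energy, for which the calculation gives a barrier of 31.5 kcal/mol in free energy (harmonic, 1 atm) above the separated molecules at ωB97M-V/def2-TZVP//B3LYP-D3(BJ)/def2-SVP in the gas phase. I change the treatment of the low modes, and the calculation gives a barrier of 32.1 kcal/mol in free energy (low modes after Grimme, 1 atm) above the separated molecules at ωB97M-V/def2-TZVP//B3LYP-D3(BJ)/def2-SVP in the gas phase. I change the standard state as well, and the calculation gives a barrier of 30.2 kcal/mol in free energy (low modes after Grimme, 1 M) above the separated molecules at ωB97M-V/def2-TZVP//B3LYP-D3(BJ)/def2-SVP in the gas phase.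

Next, the starting point of the count. From where else can I count? For the other zero the calculation gives a barrier of 17.7 kcal/mol in electronic energy above the complex of the two partners at ωB97M-V/def2-TZVP//B3LYP-D3(BJ)/def2-SVP in the gas phase. For the free energy from that same zero the calculation gives a barrier of 20.9 kcal/mol in free energy (low modes after Grimme, 1 M) above the complex of the two partners at ωB97M-V/def2-TZVP//B3LYP-D3(BJ)/def2-SVP in the gas phase.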